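Student: What does it do to the ring closure of this unsaturated carbonyl compound if the hydrogen on the carbonyl carbon is replaced by an amino group?

Tutor: Start with what the drawings show. The hydrogen member is `C/[CH:1]=[CH:6]/[CH:9]=[O:7]` and the amino member is `C/[CH:1]=[CH:6]/[C:9](N)=[O:7]`. Both are chains of four reacting atoms, with a methyl group on C1 at one end and O7 at the other end. In both, C1-O7 forms, and the product is a four-membered ring, written out for the hydrogen member as `C/[CH:1]=[CH:6]/[CH:9]=[O:7]>>C[CH:1]1[O:7][CH:9]=[CH:6]1`. On the way, C6-C1 drops to a single bond, C9-C6 rises to a double bond, and C9-O7 drops to a single bond. The group that varies sits on C9. C9 is an inner atom of the chain, next to O7, and takes no part in the new bond itself.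

Now for what one would expect from the structures alone. The forecaster reasoned that the nitrogen lone pair would feed into the carbonyl group and stabilise the flat starting amide. It reasoned that this stabilisation would be given up as the ring closes, and that nitrogen and the ring oxygen would then compete for one alkene carbon. The forecaster thought that the extra push on O7 would help the new bond only slightly. The hydrogen member was expected to have nothing of this kind to give up, and the forecaster expected it to have the lower barrier.

One convention before any energy: unless something else is named, an energy here is an electronic energy at ωB97M-V/def2-TZVP on geometries from B3LYP-D3(BJ)/def2-SVP in the gas phase, and a barrier is counted from the minimum at the reactant end of the path. On the order of the two members, the blind forecast that the hydrogen member would have the lower barrier holds: the barrier in electronic energy above the minimum at the reactant end of the path at ωB97M-V/def2-TZVP//B3LYP-D3(BJ)/def2-SVP in the gas phase for the hydrogen member, 49.8 kcal/mol, is lower than that for the amino member, 56.2 kcal/mol. The blind forecast of 4.0 kcal/mol for the gap by which the hydrogen member would lie below the other, both barriers taken in electronic energy above the minimum at the reactant end of the path at ωB97M-V/def2-TZVP//B3LYP-D3(BJ)/def2-SVP in the gas phase, came out 2.4 kcal/mol too small. From one member to the other, the barrier in electronic energy above the minimum at the reactant end of the path at ωB97M-V/def2-TZVP//B3LYP-D3(BJ)/def2-SVP in the gas phase of the amino member lies 6.4 kcal/mol above that of the hydrogen member.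

Next, look at the two transition states; in each the reacting atoms form a ring of four atoms. The bond to ask about is the new one from O7, the neighbour of the changed carbon. In the optimised structures, C1-O7 at the transition state of the amino member, 1.93 Å, is shorter than that bond at the transition state of the hydrogen member, 1.97 Å. As to the place on the path, the transition state is central in both members.

Where does each step end? Between the end points, the reaction energy in electronic energy between the minima at the two ends of the path at ωB97M-V/def2-TZVP//B3LYP-D3(BJ)/def2-SVP in the gas phase for the amino member, 36.3 kcal/mol, is higher than that for the hydrogen member, 24.1 kcal/mol.

Finally, the barriers on the geometries' own footing. The hydrogen member has a 51.4 kcal/mol barrier in electronic energy above the minimum at the reactant end of the path at B3LYP-D3(BJ)/def2-SVP in the gas phase for the hydrogen member. The amino member shows a 57.7 kcal/mol barrier in electronic energy above the minimum at the reactant end of the path at B3LYP-D3(BJ)/def2-SVP in the gas phase for the amino member.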